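What does "the barrier" of this step mean, given that one saddle point can be quoted as several numbers? In `COC(OC)[C@@H:1]1[CH:2]=[C:4](OC)[C:5]1=O>>COC(OC)/[CH:1]=[CH:2]\[C:4](OC)=[C:5]=O`, C1 carries a hydrogen and the dimethoxymethyl group, C2 carries a hydrogen, C4 carries a methoxy group, and C5 is the carbonyl carbon, with bonds to C1 and C4. The reactant has a ring of four carbon atoms. C2 and C4 share the double bond of that ring. On the way to the product, C5-C1 breaks, C5-C4 rises to a double bond, C2-C1 rises to a double bond, and C4-C2 drops to a single bond. The step drawn here, read from left to right, is an electrocyclic ring opening of a cyclobutenone to a vinylketene.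

How high is the climb to the saddle point? What becomes of that height when the kind of energy changes, and what when the level of theory changes? Where does the step end in energy?

Unless something else is named, an energy here is an electronic energy at ωB97M-V/def2-TZVP on geometries from B3LYP-D3(BJ)/def2-SVP in the gas phase, and a barrier is counted from the reactant at its lowest located minimum. The starting figure is a barrier in electronic energy above the reactant at its lowest located minimum at ωB97M-V/def2-TZVP//B3LYP-D3(BJ)/def2-SVP in the gas phase that comes to 36.2 kcal/mol.

The ladder of energy kinds begins with the vibrational zero point, which brings a barrier in electronic energy with zero-point energy above the reactant at its lowest located minimum at ωB97M-V/def2-TZVP//B3LYP-D3(BJ)/def2-SVP in the gas phase that comes to 34.2 kcal/mol. Enthalpy is the next rung, with a barrier in enthalpy above the reactant at its lowest located minimum at ωB97M-V/def2-TZVP//B3LYP-D3(BJ)/def2-SVP in the gas phase that comes to 34.4 kcal/mol. The free energy of activation is the difference in Gibbs free energy between the saddle point and the reactant minimum, at a chosen temperature and standard state. The harmonic treatment gives a barrier in free energy (harmonic, 1 atm) above the reactant at its lowest located minimum at ωB97M-V/def2-TZVP//B3LYP-D3(BJ)/def2-SVP in the gas phase that comes to 33.8 kcal/mol. The treatment of the low modes is the next choice, and it gives a barrier in free energy (low modes after Grimme, 1 atm) above the reactant at its lowest located minimum at ωB97M-V/def2-TZVP//B3LYP-D3(BJ)/def2-SVP in the gas phase that comes to 34.0 kcal/mol. The standard state is the final choice. For the harmonic treatment, the calculation has a barrier in free energy (harmonic, 1 M) above the reactant at its lowest located minimum at ωB97M-V/def2-TZVP//B3LYP-D3(BJ)/def2-SVP in the gas phase that comes to 33.8 kcal/mol. For the low modes after Grimme, it has a barrier in free energy (low modes after Grimme, 1 M) above the reactant at its lowest located minimum at ωB97M-V/def2-TZVP//B3LYP-D3(BJ)/def2-SVP in the gas phase that comes to 34.0 kcal/mol.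

Now the kind of energy returns to the bare electronic one, the geometries stay fixed, and the level of theory is the one thing that moves. The barrier in electronic energy above the reactant at its lowest located minimum in the gas phase, always with the saddle point and the minima on both sides as optimised at B3LYP-D3(BJ)/def2-SVP, comes to 32.4 kcal/mol at B3LYP-D3(BJ)/def2-SVP, 30.5 kcal/mol at B3LYP-D3(BJ)/def2-TZVP, 37.2 kcal/mol at M06-2X/6-31G(d), 39.3 kcal/mol at ωB97X-D/def2-SVP and 36.2 kcal/mol at ωB97M-V/def2-TZVP. The shifts come one by one. Set against B3LYP-D3(BJ)/def2-SVP, B3LYP-D3(BJ)/def2-TZVP//B3LYP-D3(BJ)/def2-SVP lowers the barrier, counted from the reactant at its lowest located minimum, by 2.0 kcal/mol, both in electronic energy in the gas phase. Set against B3LYP-D3(BJ)/def2-SVP, M06-2X/6-31G(d)//B3LYP-D3(BJ)/def2-SVP raises the barrier, counted from the reactant at its lowest located minimum, by 4.8 kcal/mol, both in electronic energy in the gas phase. Set against B3LYP-D3(BJ)/def2-SVP, ωB97X-D/def2-SVP//B3LYP-D3(BJ)/def2-SVP raises the barrier, counted from the reactant at its lowest located minimum, by 6.9 kcal/mol, both in electronic energy in the gas phase.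

The last question is where the step leads. The step has a 7.5 kcal/mol reaction energy in electronic energy between the minima at the two ends of the path at B3LYP-D3(BJ)/def2-SVP in the gas phase. It has an 11.6 kcal/mol reaction energy in electronic energy between the minima at the two ends of the path at ωB97M-V/def2-TZVP//B3LYP-D3(BJ)/def2-SVP in the gas phase.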